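A: Look at `C=C(C)[C:4](=O)[C:3](=[O:9])[NH:1]O` as drawn. C4 is a ketone carbon that carries the isopropenyl group on one side and C3 on the other. C3 is the amide carbonyl carbon, doubly bonded to O9 and singly bonded to N1. N1 bears one hydrogen and a hydroxyl group.

B: And the products are `[O+:9]#[C-:3]` and `C=C(C)[C:4](=O)[NH:1]O`. What has to happen to the labelled atoms?

A: C3 leaves with O9. C4-C3 breaks and N1-C3 breaks, while N1-C4 forms. N1, C3 and C4 make a three-membered ring at the transition state, and O9 hangs outside it.

B: What would one say from the structures alone?

A: The forecaster reasoned that the lone pair on N1 would lean across onto the neighbouring ketone carbon C4. It thought that C4-C3 should be the weakest link and should give way while N1 bridges. The forecaster pictured C3 then hanging on N1 and O9 alone, so that N1-C3 would let go only afterwards. A single saddle point with a descent in two stages was expected from this.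

B: And the height, and the place of the saddle point?

A: The forecaster argued that a strong carbon-carbon bond would be broken with scant compensation at the saddle point, and it judged the amide nitrogen a poor migrating group. A costly step was therefore expected. The forecaster thought that the bridged arrangement would lie far from both ends, so the saddle point should sit near the middle of the change.

B: Then let us walk the path. Conventions, please.

A: For the energies, unless something else is named, an energy here is an electronic energy at B3LYP-D3(BJ)/def2-SVP in the gas phase, and a barrier is counted from the minimum at the reactant end of the path. For the bonds, bond orders are Wiberg bond orders in the IAO basis.

B: Take a point on the way up. Where do the three ring bonds stand there?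

A: In the calculation, 25% into the stretch of the path in which the bonds change, the electronic energy at B3LYP-D3(BJ)/def2-SVP in the gas phase stands at 45.4 kcal/mol above the minimum at the reactant end of the path; N1-C4 is 2.05 Å long (bond order 0.14), C4-C3 is 1.66 Å long (0.78), N1-C3 is 1.38 Å long (1.14).

B: Next the top. Where does it lie in the stretch?

A: The transition state comes at 54% of the stretch of the path in which the bonds change. About its position, the blind forecast that the transition state would be central holds: judged by how far the bond changes have come, the transition state is central.

B: How high is it?

A: The path's summit corresponds to a 70.1 kcal/mol barrier in electronic energy above the minimum at the reactant end of the path at B3LYP-D3(BJ)/def2-SVP in the gas phase. A single-point energy on the same geometries gives a 68.6 kcal/mol barrier in electronic energy above the minimum at the reactant end of the path at ωB97M-V/def2-TZVP//B3LYP-D3(BJ)/def2-SVP in the gas phase.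

B: Set against the estimate?

A: The blind forecast of 58.0 kcal/mol for the barrier in electronic energy above the minimum at the reactant end of the path at B3LYP-D3(BJ)/def2-SVP in the gas phase was 12.1 kcal/mol too low.

B: Now the sequence of the two breaking bonds. Where does each pass its midpoint?

A: C4-C3 reaches half of its change at 49% of the stretch of the path in which the bonds change, and N1-C3 reaches half of its change at 64% of that stretch. The new bond has its own mark: N1-C4 reaches half of its change at 58% of that stretch.

B: Is that enough to rank the two?

A: On that question, the blind forecast that C4-C3 would change before N1-C3 along the path has the numbers leaning in its favour: they put C4-C3 ahead, though not by enough on every measure for a firm call.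

B: And the form of the path as a whole?

A: The forecast that the path would run in two stages does not hold: the path has a single stage.

B: Finish at the product end. What is there to look at in the departing C3 and in the new amide link?

A: Close to the end of the stretch, 99% into the stretch of the path in which the bonds change, the electronic energy at B3LYP-D3(BJ)/def2-SVP in the gas phase stands at 20.8 kcal/mol above the minimum at the reactant end of the path; N1-C4 is 1.41 Å long (bond order 1.09), C4-C3 is 2.64 Å long (0.02), N1-C3 is 2.38 Å long (0.12).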